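`CC([N:3]1[CH2:1][CH2:4][CH:7]([CH2:6][CH2:2]1)[c:5]1nc(NC(C)C)ncc1-c1onc(c1)C)=O`

The saturated ring C1-C4-C7-C6-C2-N3 is the part that moves in `CC([N:3]1[CH2:1][CH2:4][CH:7]([CH2:6][CH2:2]1)[c:5]1nc(NC(C)C)ncc1-c1onc(c1)C)=O`. What happens here is a piperidine ring moving out of its chair. N3 carries an acetyl group, and C1, C2, C4 and C6 carry hydrogens alone. C7, across the ring from N3, holds C5 of a pyrimidine ring. That pyrimidine bears an isopropylamino group and, on the carbon beside C5, a methyl-substituted isoxazole ring. OrbMol v2 (a neural network potential) gave the geometries and energies. The drawing leaves several matters open. Does C5 stand axial or equatorial on C7 at the start? What shapes do the two minima take? Does N3 keep its three bonds in one plane along the way? How far does the ring pucker, and what energy does the motion cost? C5 on C7 is equatorial in the starting chair. The ring sets out as a chair and finishes as a twist-boat. The potential stands in for ωB97M-V in def2-TZVPD. The sum of the three bond angles at N3 is about 360° in the chair, 360° at the top of the barrier and about 360° in the twist-boat. The ring's puckering amplitude goes from 0.57 Å in the chair to 0.62 Å at the top of the barrier and to 0.77 Å in the twist-boat. Energies are gas-phase electronic energy, counted from the starting minimum. Between the two minima the path crosses a saddle point 7.4 kcal/mol above the start. The barrier belongs to one initial conformer. The end lies 4.7 kcal/mol above the start, and the twist-boat faces 2.7 kcal/mol for the reverse step. This is the first leg of a ring inversion; the way on to the other chair was not computed.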